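`C1CC[S:5]C1.C[CH2:8][Cl:7]`

The sulfide is a saturated ring of five atoms, four carbons and one sulfur. S5 has a methylene group on each side. C8 is a methylene group that carries a methyl group and Cl7. The step as drawn is `C1CC[S:5]C1.C[CH2:8][Cl:7]>>C[CH2:8][S+:5]1CCCC1.[Cl-:7]`. The step drawn here, read from left to right, is a bimolecular alkylation of a sulfide by an alkyl halide to a sulfonium salt. S5-C8 forms and C8-Cl7 breaks, so two neutral partners on the left become a cation at S5 and a chloride anion on the right.

What would one expect from these structures alone? The forecaster reasoned that the ring sulfur would attack C8 from the side opposite Cl7. It expected one smooth path through a single transition state, with no intermediate and no second event behind it. The forecaster judged that the transition state would be late, since it thought sulfur softer and larger than the chloride it would replace. It expected C8-Cl7 to lengthen noticeably while the sulfur was still distant, so that this bond would change before S5-C8. The forecaster guessed a figure for the barrier from a moderate sulfur nucleophile, a middling chloride leaving group and neutral partners that would become an ion pair.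

What does the calculation say? The ground rules come here: energies are given in electronic energy at B3LYP-D3(BJ)/ma-def2-SVP (with p functions on hydrogen) in a conductor-like polarizable continuum model of acetonitrile, unless something else is named, and a barrier is counted from the complex of the two partners; the geometries were optimised in that medium too. For the bonds, bond orders are Wiberg bond orders in the IAO basis.

Where do S5 and Cl7 stand relative to C8 near the start of the stretch? In the calculation, at 3% of the stretch of the path in which the bonds change the electronic energy at B3LYP-D3(BJ)/ma-def2-SVP (with p functions on hydrogen) in a conductor-like polarizable continuum model of acetonitrile is 5.3 kcal/mol above the complex of the two partners, with S5-C8 at 2.97 Å (bond order 0.04), C8-Cl7 at 1.96 Å (0.86).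

Where does the transition state lie on that stretch? By the calculation, the transition state comes at 48% of the stretch of the path in which the bonds change. Its position: the blind forecast that the transition state would be late does not hold: judged by how far the bond changes have come at the transition state, 49% on average (under 40% early, over 60% late), the transition state is central; the per cent of the stretch says where it lies on the way, which is another measure.

Which of the two bonds moves first? The blind forecast that C8-Cl7 would change before S5-C8 along the path has the numbers leaning in its favour: they put C8-Cl7 ahead, though not by enough on every measure for a firm call.

How many stages does the path have? The forecast that the path would run in one stage holds: the path runs in one stage.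

How high is the barrier at that transition state? The calculation gives a barrier in electronic energy above the complex of the two partners at ωB97M-V/def2-TZVP//B3LYP-D3(BJ)/ma-def2-SVP (with p functions on hydrogen) in a conductor-like polarizable continuum model of acetonitrile that comes to 24.2 kcal/mol. Beside it stands a barrier in electronic energy above the complex of the two partners at B3LYP-D3(BJ)/ma-def2-SVP (with p functions on hydrogen) in a conductor-like polarizable continuum model of acetonitrile that comes to 16.4 kcal/mol. The blind forecast of 24.0 kcal/mol for the barrier in electronic energy above the complex of the two partners at B3LYP-D3(BJ)/ma-def2-SVP (with p functions on hydrogen) in a conductor-like polarizable continuum model of acetonitrile was 7.6 kcal/mol too high.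

Past the barrier, what remains of C8-Cl7? On the computed path, at 77% of the stretch of the path in which the bonds change the electronic energy at B3LYP-D3(BJ)/ma-def2-SVP (with p functions on hydrogen) in a conductor-like polarizable continuum model of acetonitrile is 10.5 kcal/mol above the complex of the two partners, with S5-C8 at 2.22 Å (bond order 0.72), C8-Cl7 at 2.71 Å (0.13). The point at 77% of that stretch is not the path's end: its energy stands 19.7 kcal/mol above the minimum at the product end of the path. The step has a reaction energy in electronic energy between the minima at the two ends of the path at B3LYP-D3(BJ)/ma-def2-SVP (with p functions on hydrogen) in a conductor-like polarizable continuum model of acetonitrile that comes to -9.2 kcal/mol.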